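Let us put the reactant on the board and simply read it: `C/[C:9]([OH:5])=[C:4](\N)[CH:2]=O`. A carbon-carbon double bond joins C9 and C4. C9 carries a methyl group and the hydroxyl group with its oxygen O5. C4 carries an amino group and the aldehyde carbon C2, and C2 holds its carbonyl oxygen and the hydrogen H2. Three carbons in a row, C9, C4 and C2, carry everything we need.

We have two channels from this one molecule, and we take them in turn. Channel 2 is drawn like this: `C/[C:9]([OH:5])=[C:4](\N)[CH:2]=O>>C[C:9]#[C:4]N.O=[CH:2][OH:5]`. Reading the two sides, we see that C2-O5 forms, while C4-C2 and C9-O5 break. The product side holds two molecules, `C[C:9]#[C:4]N` and `O=[CH:2][OH:5]`. In the first, C9 and C4 are drawn with a triple bond between them, and in the second, O5 sits on C2. At the transition state of channel 2 the reacting atoms form a ring of four atoms.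

Channel 1 is drawn like this: `C/[C:9](O)=[C:4](\N)[CH:2]=O>>C[CH:9](O)[C:4](N)=[C:2]=O`. Here C9-H2 forms and C2-H2 breaks. C4-C2 rises to a double bond and C9-C4 drops to a single bond. The product side is one molecule, in which C9 bears the former H2 beside its hydroxyl and methyl groups. The reacting atoms at this transition state also form a ring of four atoms.

What would one expect from the structures alone? We have a blind forecast to hand. The forecaster reasoned that channel 1 would need H2 to bridge two non-adjacent carbons with no orbital help from the amino or hydroxyl group. The forecaster argued that in channel 2 the lone pairs of O5 could attack the carbonyl carbon C2. The forecaster thought that the amino group should stabilise the triple bond at C4. The forecaster expected that channel 2 would have the lower barrier. The forecaster guessed a size for the gap as well.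

Barriers are counted from the reactant as the data set optimised it on its own; unless something else is named they are given in electronic energy, in the gas phase, at B3LYP-D3/TZVP. The energies are the RGD1 data set's own, at B3LYP-D3/TZVP; the set assigned each saddle point to its reaction with a trained classifier and reports no path followed from any of them at a DFT level; bond orders and charges are ours, at B3LYP-D3(BJ)/def2-SVP on the data set's geometries. On the two barriers: the blind forecast that channel 2 would have the lower barrier does not hold: the barrier in electronic energy at B3LYP-D3/TZVP in the gas phase (above the reactant as the data set optimised it on its own) on channel 2, 74.7 kcal/mol, is higher than that on channel 1, 60.7 kcal/mol. The blind forecast of 8.0 kcal/mol for the gap by which channel 2 would lie below the other, both barriers taken in electronic energy at B3LYP-D3/TZVP in the gas phase (above the reactant as the data set optimised it on its own), came out 22.0 kcal/mol too large.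

Now we look inside the two saddle points. Bond orders are Wiberg bond orders in the IAO basis, at B3LYP-D3(BJ)/def2-SVP on the data set's geometries. We begin with channel 2 and its three forming and breaking bonds: C2-O5 has made 61% of its change in bond order at the transition state of channel 2, C4-C2 has made 37% of its change in bond order, and C9-O5 has made 72% of its change in bond order. The three forming and breaking bonds have made 57% of their change in bond order on average. Channel 1 has two such bonds to ask about: C9-H2 has made 34% of its change in bond order at the transition state of channel 1, and C2-H2 has made 41% of its change in bond order. The two forming and breaking bonds have made 37% of their change in bond order on average.

Back to the energies of the two saddle points, with both pictures on the board: the barrier in electronic energy at B3LYP-D3/TZVP in the gas phase (above the reactant as the data set optimised it on its own) of channel 2 lies 14.0 kcal/mol above that of channel 1. No winner is named among these channels: the data set holds further channels from this reactant that are not told here.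

What sets the two transition states apart? We take one question at a time. The first is the balance among the changing bonds: the synchronicity at the transition state of channel 2, 0.82, is smaller than that at the transition state of channel 1, 0.90. Inside channel 2 we can compare the bonds in pairs: at the transition state of channel 2, C2-O5 is further along than C4-C2, and C9-O5 is further along than C4-C2 at the transition state of channel 2. The next question is where each saddle point stands between its two sides: the transition state of channel 2 is central, and the transition state of channel 1 is early. That leaves the two product sides, which we set next to each other on the board: the reaction energy in electronic energy at B3LYP-D3/TZVP in the gas phase (between the molecules of the two sides, each as the data set optimised it on its own) on channel 1, 16.0 kcal/mol, is lower than that on channel 2, 31.4 kcal/mol.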